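I begin with what the forecaster could see. It could see the structures, the bonds that change, the level and the medium. It could see no number of the calculation. I write the step down: `[O-:4][C@@:8]([NH2+:11][C@@H]1[C@]2([C@@H]([C@H]([C@H](N)C1)O)O)CC[C@H]([C@H](CO2)O)O)(Oc1ccccc1)OC(C)(C)C.[nH:5]1cccc[c:3]1=[O:10]>>O(c1ccccc1)[C@@:8]([OH:4])([NH:11][C@H]1C[C@H]([C@@H]([C@H]([C@@]21CC[C@@H](O)[C@@H](O)CO2)O)O)N)OC(C)(C)C.[OH:10][c:3]1[n:5]cccc1`.

What happens here is a proton relay through 2-pyridone which converts a zwitterionic tetrahedral adduct into the neutral one.

I read the left side. C8 carries O4, drawn with a minus charge, and N11, drawn with a plus charge. N11 carries H11. The pyridone carries H5 on N5 and O10 on C3. I read the right side. O4 carries the former H5, O10 carries the former H11, and both formal charges are gone. I count the drawn changes. O4-H5 and H11-O10 form. N11-H11 and N5-H5 break.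

Now the forecaster's reasoning, as I can retell it. The forecaster reasoned that the pyridone works as a shuttle with both of its ends. It reasoned that separated charges around C8 were costly with nothing to screen them. It expected their neutralisation to release a lot of energy. It assumed that the partners were pre-organised for the transfer. From these points the forecaster inferred its figure for the barrier.

Then it turned to the shape of the saddle point. The forecaster judged O4 to be by far the strongest base present. It expected H5 to leave N5 ahead of the other proton. It expected N5-H5 to be clearly stretched without being fully broken. It pictured H11 being drawn towards an increasingly negative O10. It expected the H11-O10 distance to be longer than a normal bond but short. From these pictures the forecaster guessed one length for N5-H5 and one for H11-O10.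

I turn to the calculation.

The source of both geometries and energies is OrbMol v2 (a neural network potential).

The scale is gas-phase electronic energy, from the minimum on the reactant side; in that minimum the molecules form a single complex.

I take the energy of the step. The computation shows a reaction energy of -2.0 kcal/mol between the two end minima, the products staying together as one complex. At this level and between these minima, less energy is released than the forecaster expected. The step itself has a barrier of 6.0 kcal/mol. The blind forecast of 3.0 kcal/mol for the barrier came out 3.0 kcal/mol too low. The barrier is counted from a single conformer and arrangement of the partners, and a lower one may exist.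

Next I want the picture at the transition state, bond by bond.

The bond orders are Wiberg's, from GFN2-xTB.

Around the proton H5, I find an N5-H5 bond order of 0.37 in the transition state and an O4-H5 bond order of 0.49. Around the proton H11, I find an N11-H11 bond order of 0.62 and an H11-O10 bond order of 0.25. The two heavy-atom bonds on the list have a C8-O4 bond order of 1.14 and an O10-C3 bond order of 1.36.

Now the lengths. I take O4 and its incoming proton: the structures give O4-H5 at 0.99 Å at the product end and an O4-H5 distance of 1.15 Å at the saddle point. I take the proton leaving N11: here I have N11-H11 of length 1.05 Å at the path's start and an N11-H11 distance of 1.14 Å at the saddle point.

I come to the two lengths that were guessed. The breaking bond on the pyridone has N5-H5 measuring 1.04 Å at the start of the path and an N5-H5 distance of 1.34 Å in the transition state. The forecast of 1.28 Å for N5-H5 ended up 0.06 Å too short.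

The forming bond on O10 has H11-O10 measuring 1.00 Å at the path's product end and an H11-O10 distance of 1.40 Å in the transition state. The guess of 1.35 Å for H11-O10 ended up 0.05 Å too short. The potential was built to copy ωB97M-V with def2-TZVPD. To agree with DFT on like steps, the energy of the saddle point was lowered by three tenths of a kcal/mol. The electronic energies hold no zero-point energy, and a hydrogen moves in this step.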